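In `c12ccccc1nc(-n1[c:4]([O-:5])c(CCCNC)c(C)n1)[nH]2.C[CH2:6][Br:9]>>c12ccccc1[nH]c(n2)-n1nc(c([c:4]1[O:5][CH2:6]C)CCCNC)C.[Br-:9]`, how high is the barrier, and how long are O5-C6 and C6-Br9 at the transition state?

The forecaster thought at once of O5 attacking C6 from the back side, with bromide leaving in one step. In kind, the step is a substitution of halide by an aryloxide. Let us read the drawing slowly. The substrate carries O5 on C4 of its pyrazole ring, and a benzimidazolyl group stands on the ring nitrogen next to C4. O5-C6 forms and C6-Br9 breaks.

Now follow the forecaster's argument for the barrier. The forecaster reasoned that the charge on O5 would spread into the ring. It thought the benzimidazolyl group would draw charge away as well. It also expected the benzimidazole nitrogen-hydrogen group to lie close to O5 and to steady the anion, a contact that would be partly given up at the saddle point. It concluded that O5 would act more like a phenoxide than a bare alkoxide, and that the barrier should exceed that of a simple alkoxide.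

Next came the two lengths. The forecaster judged that the step would release energy, because a strong carbon-oxygen bond would form and bromide would be a stable anion. It expected O5-C6 to be longer at the transition state than in the product, and it expected C6-Br9 to be longer there than in the reactant.

Now to the calculation. The origin of coordinates and energies is OrbMol v2, a neural network potential. For what comes next, barriers count from the partners' complex, in gas-phase electronic energy, except where stated.

The computation shows a 21.1 kcal/mol barrier for this step. The blind forecast of 14.0 kcal/mol for the barrier was 7.1 kcal/mol too low. The path was followed from one initial conformer.

Before the lengths, a word on the electrons. Bond orders (Wiberg) and charges are those of GFN2-xTB. The substrate has given up charge at the saddle point, and the bromoethane has taken up charge at the transition state. The bonds around O5 and C6 carry a bond order of 0.37 for O5-C6 at the saddle point, a bond order of 0.46 for C6-Br9 and a bond order of 1.26 for C4-O5.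

Let us go bond by bond. Take the bromine side, with C6-Br9 at 1.97 Å at the reactant end of the path. The saddle point shows a C6-Br9 separation of 2.53 Å at the saddle point. The guess of 2.36 Å for C6-Br9 lay 0.17 Å too short.

The oxygen side comes last, and here the product gives the reference, with O5-C6 at 1.46 Å at the end of the path. The saddle point has an O5-C6 distance of 1.97 Å at the transition state. The guess of 2.03 Å for O5-C6 proved 0.06 Å too long. The potential imitates ωB97M-V with def2-TZVPD.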